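`C=C[NH:8][C:1](C)=O.[H][H]`

Four bonds change in this step. C1-Ha forms and N8-Hb forms, while Ha-Hb breaks and C1-N8 breaks. The whole change, with its labels, is `C=C[NH:8][C:1](C)=O.[H][H]>>C[CH:1]=O.C=C[NH2:8]`.

What do the drawn structures say about the partners? In `C=C[NH:8][C:1](C)=O` the carbonyl carbon C1 carries a methyl group, an oxygen and the nitrogen N8, and N8 in turn bears a vinyl group and one hydrogen. The other partner is `[H][H]`, nothing but Ha and Hb joined to each other.

Where do the atoms end up? Ha goes to C1 and gives the aldehyde `CC=O`. Hb goes to N8 and gives the vinyl amine `C=CN`.

What shape does the saddle point take? The reacting atoms C1, Ha, Hb and N8 form a ring of four atoms there. The saddle point and the minima on both sides were optimised at B3LYP-D3(BJ)/def2-SVP in the gas phase, and every other level named below is a single point on those structures.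

How high is the barrier, and how does the number differ from one level to another? A convention is needed before any energy is named: unless something else is named, an energy here is an electronic energy at B3LYP-D3(BJ)/def2-SVP in the gas phase, and a barrier is counted from the separated molecules.

For the geometry's own level the calculation finds a barrier in electronic energy above the separated molecules at B3LYP-D3(BJ)/def2-SVP in the gas phase that comes to 66.8 kcal/mol. Next in the order of names comes a barrier in electronic energy above the separated molecules at B3LYP/def2-SVP//B3LYP-D3(BJ)/def2-SVP in the gas phase that comes to 69.4 kcal/mol. The third entry is a barrier in electronic energy above the separated molecules at M06-2X/def2-TZVP//B3LYP-D3(BJ)/def2-SVP in the gas phase that comes to 72.3 kcal/mol. The fourth is a barrier in electronic energy above the separated molecules at ωB97M-V/def2-TZVP//B3LYP-D3(BJ)/def2-SVP in the gas phase that comes to 70.7 kcal/mol.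

Where do the products lie relative to the starting molecules? The optimised minima yield a reaction energy in electronic energy between the separate, relaxed molecules of the two sides at B3LYP-D3(BJ)/def2-SVP in the gas phase that comes to 9.7 kcal/mol. The single points then give a reaction energy in electronic energy between the separate, relaxed molecules of the two sides at B3LYP/def2-SVP//B3LYP-D3(BJ)/def2-SVP in the gas phase that comes to 7.4 kcal/mol. After that stands a reaction energy in electronic energy between the separate, relaxed molecules of the two sides at M06-2X/def2-TZVP//B3LYP-D3(BJ)/def2-SVP in the gas phase that comes to 7.5 kcal/mol. The series closes with a reaction energy in electronic energy between the separate, relaxed molecules of the two sides at ωB97M-V/def2-TZVP//B3LYP-D3(BJ)/def2-SVP in the gas phase that comes to 6.1 kcal/mol.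

What is each shift of the barrier against the geometry's own level? In the same order of levels, going from B3LYP-D3(BJ)/def2-SVP to B3LYP/def2-SVP//B3LYP-D3(BJ)/def2-SVP, in electronic energy in the gas phase, raises the barrier, counted from the separated molecules, by 2.6 kcal/mol. Then, going from B3LYP-D3(BJ)/def2-SVP to M06-2X/def2-TZVP//B3LYP-D3(BJ)/def2-SVP, in electronic energy in the gas phase, raises the barrier, counted from the separated molecules, by 5.5 kcal/mol. Finally, going from B3LYP-D3(BJ)/def2-SVP to ωB97M-V/def2-TZVP//B3LYP-D3(BJ)/def2-SVP, in electronic energy in the gas phase, raises the barrier, counted from the separated molecules, by 3.9 kcal/mol.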